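`C[C:3](C)=[CH:6]N.[H]/N=[C:1](\C)[NH2:4]`

The drawing already says much about this case. One molecule has a double bond between C3 and C6. C3 carries two methyl groups, and C6 carries an amino group and one hydrogen. In the other molecule, C1 carries a methyl group, an imine nitrogen and the amino nitrogen N4. The step as drawn is `C[C:3](C)=[CH:6]N.[H]/N=[C:1](\C)[NH2:4]>>[H]/N=[C:1](\C)[C@@H:6](N)[C:3](C)(C)[NH2:4]`.

Reading across the arrow, C1 keeps its methyl group and its imine nitrogen, and C3 keeps both methyl groups. C6 keeps its amino group and its hydrogen, and it is drawn with a defined configuration on the right. Every atom of the two molecules reappears in the one molecule on the right. Two bonds form, C1-C6 and N4-C3, and one breaks, C1-N4, while C3-C6 drops to a single bond. The reacting atoms form a ring of four atoms at the transition state.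

From the structures alone, one would expect this step to be costly. The forecaster reasoned that orbitals would overlap poorly in a nearly square arrangement. It also reasoned that the nitrogen would have to be shared between two carbons. The forecaster argued that the starting complex would have to be disrupted as well. Some relief was thought to come from polarity, with C1 expected to be electron poor and C6 mistaken for the electron-rich carbon, which in this enamine is C3. On that mistaken premise, the carbon-carbon bond should begin to form first, with C6 pushing electron density toward C1 as C1-N4 loosened. The forecaster concluded that C1-C6 would change before C1-N4. Positive character should then gather at C3, and N4 should close onto it. The forecaster inferred a single transition state roughly midway along the overall change. Behind that point the path should hold a distinct second phase in which N4 finishes its journey.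

The calculation can now be set against these structures. What follows is electronic energy at B3LYP-D3(BJ)/def2-SVP in the gas phase wherever nothing else is named, with each barrier counted from the complex of the two partners. For the bonds, bond orders are Wiberg bond orders in the IAO basis.

Three bonds carry the account along the path: C1-C6, N4-C3 and C1-N4. Where do their atoms stand at the opening of the stretch? 1% into the stretch of the path in which the bonds change, the electronic energy at B3LYP-D3(BJ)/def2-SVP in the gas phase stands at 27.8 kcal/mol above the complex of the two partners; C1-C6 is 2.47 Å long (bond order 0.05), N4-C3 is 2.47 Å long (0.01), C1-N4 is 1.41 Å long (1.07).

The next thing to locate is the saddle point. Where does the transition state lie? The transition state comes at 39% of the stretch of the path in which the bonds change. In the calculation the saddle point carries a barrier of 62.0 kcal/mol in electronic energy above the complex of the two partners at B3LYP-D3(BJ)/def2-SVP in the gas phase. Right beside it stands a barrier of 62.6 kcal/mol in electronic energy above the complex of the two partners at ωB97M-V/def2-TZVP//B3LYP-D3(BJ)/def2-SVP in the gas phase. On the height of the climb: the blind forecast of 47.0 kcal/mol for the barrier in electronic energy above the complex of the two partners at B3LYP-D3(BJ)/def2-SVP in the gas phase was 15.0 kcal/mol too low. As for the place of the saddle point, the blind forecast that the transition state would be central holds: judged by how far the bond changes have come, the transition state is central.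

The bonds at that point can be compared in turn. C1-C6 is further along than C1-N4 at the transition state. At the transition state, C1-N4 is less advanced than N4-C3. At the transition state, N4-C3 is less advanced than C1-C6.

Do the bonds change together or one after the other? The midpoints of the three changes address this question. C1-C6 reaches half of its change at 35% of the stretch of the path in which the bonds change. N4-C3 reaches half of its change at 43% of that stretch. C1-N4 reaches half of its change at 70% of that stretch. The blind forecast that C1-C6 would change before C1-N4 along the path holds: along the path C1-C6 changes before C1-N4. Along the path N4-C3 changes before C1-N4. The blind forecast that the path would run in two stages does not hold: along the path the bonds change in one stage.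

Past the saddle point, the same three bonds are the ones to read. 50% into the stretch of the path in which the bonds change, the electronic energy at B3LYP-D3(BJ)/def2-SVP in the gas phase stands at 58.2 kcal/mol above the complex of the two partners; C1-C6 is 1.75 Å long (bond order 0.70), N4-C3 is 1.82 Å long (0.66), C1-N4 is 1.54 Å long (0.83). At 50% of that stretch the path is not yet at its end: the energy there lies 56.1 kcal/mol above the minimum at the product end of the path. Next comes a reaction energy of 2.1 kcal/mol in electronic energy between the minima at the two ends of the path at B3LYP-D3(BJ)/def2-SVP in the gas phase. For steps of this kind the more reliable ωB97M-V/def2-TZVP puts the reaction energy about 4 kcal/mol lower than B3LYP-D3(BJ)/def2-SVP does, which would make it about -2 kcal/mol for this step. In electronic energy the step is therefore downhill, not uphill.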